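`C[C:4](=[O:2])[O:7][CH2:9][CH2:1]C1CCC1>>C[C:4]([OH:2])=[O:7].C1CC([CH:1]=[CH2:9])C1`

`C[C:4](=[O:2])[O:7][CH2:9][CH2:1]c1ncco1>>C[C:4]([OH:2])=[O:7].c1coc([CH:1]=[CH2:9])n1`

The pair shown is made of two reactions of a single class: from left to right as drawn, an ester pyrolysis (syn elimination of an acid from a carboxylic or carbonic ester) each time.

Same in both: one ester on the left-hand side, two molecules on the right-hand side. In the ester, C4 bears a methyl group, is double-bonded to O2 and single-bonded to O7. O7 carries the methylene carbon C9, and C9 is joined to C1, which holds H1 and the group that varies. On the right-hand side stand acetic acid, built from that methyl group with C4, O2, O7 and H1, and an alkene built from C1, C9 and the varied group.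

Note the bond changes once, since they are the same for both. H1-O2 forms. H1-C1 and C9-O7 break. C1-C9 rises to a double bond, O7-C4 rises to a double bond, and C4-O2 drops to a single bond.

The one change of group is on C1. In the cyclobutyl member it is a four-membered carbon ring, joined through one ring carbon. In the oxazol-2-yl member it is a five-membered ring of three carbons, one oxygen and one nitrogen, joined through the ring carbon between oxygen and nitrogen. On both sides the group sits directly on C1, an atom whose bonds change, and next to C9.

Right-hand side less left-hand side, taken between the separate, relaxed molecules of the two sides: that is either member's reaction energy; reaction energies are ranked with their signs, the more negative being the lower, and not ranked at 1.0 kcal/mol or less apart; only the level changes; the reaction energies stay electronic and in the gas phase; the structures of reactants and products were optimised once, at B3LYP-D3(BJ)/def2-SVP, and both levels use them.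

At B3LYP/def2-SVP the cyclobutyl member shows a reaction energy of 15.4 kcal/mol, the oxazol-2-yl member one of 12.7 kcal/mol; the oxazol-2-yl member's reaction energy is the lower of the two, by 2.7 kcal/mol.

At B3LYP-D3(BJ)/def2-SVP, 20.7 kcal/mol is computed as the reaction energy of the cyclobutyl member, 17.4 kcal/mol as that of the oxazol-2-yl member: the oxazol-2-yl member is lower in reaction energy by 3.3 kcal/mol.

The oxazol-2-yl member's reaction energy less the cyclobutyl member's equals the energy of an exchange on paper, in which the oxazol-2-yl member's reaction runs forwards and the cyclobutyl member's backwards.

As the level changes, the cyclobutyl member's reaction energy shifts by +5.3 kcal/mol, the oxazol-2-yl member's by +4.7 kcal/mol: the difference goes from -2.7 kcal/mol to -3.3 kcal/mol, a change of 0.6 kcal/mol.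

For this class the count runs over 156 pairs, which draw on 168 reactions: 0.3 kcal/mol is the median size of a difference's change, 4.5 kcal/mol that of a reaction energy's shift; in eight pairs out of ten the change is 1.0 kcal/mol or less; ranking is possible at B3LYP/def2-SVP for 85 pairs: at B3LYP-D3(BJ)/def2-SVP the ranking comes out the same in 77, opposite in none, too close to call in 8; this pair is part of that count.

If a further pair from the class is to be judged, take the difference at B3LYP-D3(BJ)/def2-SVP to be its value at B3LYP/def2-SVP: within 1.0 kcal/mol of that value eight times out of ten; the ranking is kept in 77 of 85 ranked pairs; one reaction energy alone shifts by 4.5 kcal/mol in the median, at least double the 0.3 kcal/mol of a difference; the accuracy of either level is not what these counts test.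

This pair: a change of 0.6 kcal/mol in the difference, within the 1.0 kcal/mol that covers eight pairs in ten; and the oxazol-2-yl member keeps the lower reaction energy from B3LYP/def2-SVP to B3LYP-D3(BJ)/def2-SVP.

How often such an estimate holds was counted on some computed cases of the class; for further cases it may hold less often.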